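`CS(=O)(=O)n1[cH:5][cH:9][cH:2][cH:7]1.C1COC([CH:3]=[O:4])O1`

The question is how high the barrier of this step stands, and which of the numbers for its one saddle point carries that name. The five-membered ring of the first reactant has a methylsulfonyl group on its nitrogen, and C5 and C7 are the two ring carbons bonded to that nitrogen, with C9 and C2 between them. The second reactant is an aldehyde: C3 is double-bonded to O4 and bears a dioxolane ring. The reaction as drawn is `CS(=O)(=O)n1[cH:5][cH:9][cH:2][cH:7]1.C1COC([CH:3]=[O:4])O1>>CS(=O)(=O)N1[C@H:5]2[CH:9]=[CH:2][C@@H:7]1[O:4][C@@H:3]2C1OCCO1`. Two bonds form, C5-C3 and C7-O4. C9-C2 rises to a double bond and C3-O4 drops to a single bond. In the transition state the reacting atoms form a ring of six atoms, and its shape is endo. As drawn, from left to right, this step is a hetero-Diels-Alder reaction of a diene with a heterodienophile.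

The forecaster reasoned that the sulfonyl group would weaken the aromatic stabilization of the ring. It expected a price to be paid all the same as C5 and C7 pyramidalize. The forecaster thought the carbonyl a poor partner for a carbon pi system. It reasoned that the dioxolane would help only a little, as an inductive acceptor. For the energy of the whole step, the forecaster reasoned that the product would trade two pi bonds and the aromatic stabilization for two sigma bonds in a bridged skeleton. It expected loss and gain to cancel roughly, with the step ending slightly uphill.

What follows is electronic energy at ωB97M-V/def2-TZVP on geometries from B3LYP-D3(BJ)/def2-SVP in the gas phase, with each barrier counted from the separated molecules, wherever nothing else is named. The calculation finds a barrier of 21.1 kcal/mol at ωB97M-V/def2-TZVP//B3LYP-D3(BJ)/def2-SVP in the gas phase, in electronic energy, above the separated molecules. The blind forecast of 32.0 kcal/mol for the barrier in electronic energy above the separated molecules at ωB97M-V/def2-TZVP//B3LYP-D3(BJ)/def2-SVP in the gas phase was 10.9 kcal/mol too high.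

The first step along the kinds of energy brings a barrier of 23.4 kcal/mol at ωB97M-V/def2-TZVP//B3LYP-D3(BJ)/def2-SVP in the gas phase, in electronic energy with zero-point energy, above the separated molecules. Next comes a barrier of 22.3 kcal/mol at ωB97M-V/def2-TZVP//B3LYP-D3(BJ)/def2-SVP in the gas phase, in enthalpy, above the separated molecules. The free energy of activation is the free-energy difference between the saddle point and the separated molecules at a chosen temperature and standard state. The saddle point then stands at a barrier of 38.0 kcal/mol at ωB97M-V/def2-TZVP//B3LYP-D3(BJ)/def2-SVP in the gas phase, in free energy (harmonic, 1 atm), above the separated molecules. The treatment of the low modes brings a barrier of 38.2 kcal/mol at ωB97M-V/def2-TZVP//B3LYP-D3(BJ)/def2-SVP in the gas phase, in free energy (low modes after Grimme, 1 atm), above the separated molecules. A change of standard state brings a barrier of 36.1 kcal/mol at ωB97M-V/def2-TZVP//B3LYP-D3(BJ)/def2-SVP in the gas phase, in free energy (harmonic, 1 M), above the separated molecules. With both changes in place the step shows a barrier of 36.3 kcal/mol at ωB97M-V/def2-TZVP//B3LYP-D3(BJ)/def2-SVP in the gas phase, in free energy (low modes after Grimme, 1 M), above the separated molecules.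

What remains is the same saddle point at other levels. On the geometries optimised at B3LYP-D3(BJ)/def2-SVP, the saddle point's and those of the minima on both sides, the barrier in electronic energy above the separated molecules in the gas phase comes to 18.5 kcal/mol at B3LYP-D3(BJ)/def2-SVP, 17.2 kcal/mol at B3LYP-D3(BJ)/6-31G(d), 20.7 kcal/mol at M06-2X/6-311+G(d,p), 21.5 kcal/mol at ωB97X-D/6-311+G(d,p) and 21.1 kcal/mol at ωB97M-V/def2-TZVP. Taken level by level, set against B3LYP-D3(BJ)/def2-SVP, B3LYP-D3(BJ)/6-31G(d)//B3LYP-D3(BJ)/def2-SVP lowers the barrier, counted from the separated molecules, by 1.3 kcal/mol; both barriers are in electronic energy in the gas phase. Next, set against B3LYP-D3(BJ)/def2-SVP, M06-2X/6-311+G(d,p)//B3LYP-D3(BJ)/def2-SVP raises the barrier, counted from the separated molecules, by 2.2 kcal/mol; both barriers are in electronic energy in the gas phase. Then, set against B3LYP-D3(BJ)/def2-SVP, ωB97X-D/6-311+G(d,p)//B3LYP-D3(BJ)/def2-SVP raises the barrier, counted from the separated molecules, by 3.0 kcal/mol; both barriers are in electronic energy in the gas phase.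

Where the step leads is the last question. The step ends with a reaction energy of 3.3 kcal/mol at ωB97M-V/def2-TZVP//B3LYP-D3(BJ)/def2-SVP in the gas phase, in electronic energy, between the separate, relaxed molecules of the two sides. The blind forecast of 1.0 kcal/mol for the reaction energy in electronic energy between the separate, relaxed molecules of the two sides at ωB97M-V/def2-TZVP//B3LYP-D3(BJ)/def2-SVP in the gas phase was 2.3 kcal/mol too low. The step also shows a reaction energy of 9.7 kcal/mol at ωB97M-V/def2-TZVP//B3LYP-D3(BJ)/def2-SVP in the gas phase, in electronic energy, between the minima at the two ends of the path. It further shows a reaction energy of 16.5 kcal/mol at B3LYP-D3(BJ)/def2-SVP in the gas phase, in electronic energy, between the minima at the two ends of the path.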